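`FC(F)(F)c1cccc([C@@H:7]([CH2:8][CH:9]=[CH2:1])[CH:6]=[CH2:2])c1>>FC(F)(F)c1cccc(/[CH:7]=[CH:6]/[CH2:2][CH2:1][CH:9]=[CH2:8])c1`

`c1ccc(O[C@H:7]([CH2:8][CH:9]=[CH2:1])[CH:6]=[CH2:2])cc1>>c1ccc(O/[CH:7]=[CH:6]/[CH2:2][CH2:1][CH:9]=[CH2:8])cc1`

Read from left to right, both reactions drawn here are of one class: each is a Cope rearrangement.

Both reactions share one reacting skeleton: a chain of six carbons, C1, C9, C8, C7, C6 and C2, with a terminal double bond at each end, C1-C9 and C6-C2. C8 is a methylene carbon and C7 a methine carbon, joined by a single bond. C7 carries a vinyl group (C6 and C2), an allyl group (C8, C9 and C1), one hydrogen and the varied group, and it is a stereocentre in each reactant. In each reaction a new bond C1-C2 forms between the two terminal carbons, and C8-C7 breaks. C9-C8 rises to a double bond, as does C7-C6, while C1-C9 and C6-C2 each drop to a single bond. At the transition state the reacting atoms form a ring of six atoms, a chair. The one group that is changed stands on C7, a reacting atom whose bond to C8 breaks. In the 3-(trifluoromethyl)phenyl member a carbon of a benzene ring is bonded directly to C7, and the trifluoromethyl group stands meta to that carbon. In the phenoxy member an oxygen atom is bonded to C7 and carries an unsubstituted phenyl ring. Each product is a chain of six carbons in the order C8, C9, C1, C2, C6, C7, with a terminal double bond C9-C8, a trans double bond C7-C6 and methylene carbons at C1 and C2. The varied group stands on C7 in the product too, which makes the product of the phenoxy member an enol ether.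

Every barrier below is an electronic energy at B3LYP-D3(BJ)/def2-SVP; the two barriers have the same kind of zero: the reactant at its lowest located minimum; the geometries come from the gas phase for both media; two barriers that lie 1.0 kcal/mol or less apart count as too close to call. In the gas phase the calculation gives 28.0 kcal/mol for the 3-(trifluoromethyl)phenyl member and 31.8 kcal/mol for the phenoxy member, a gap of 3.8 kcal/mol with the 3-(trifluoromethyl)phenyl member as the lower. For the 3-(trifluoromethyl)phenyl member the barrier in a conductor-like polarizable continuum model of acetonitrile is 28.4 kcal/mol, for the phenoxy member it is 31.9 kcal/mol; the 3-(trifluoromethyl)phenyl member's is the lower by 3.5 kcal/mol. Going from the gas phase to the conductor-like model of acetonitrile, the barrier of the 3-(trifluoromethyl)phenyl member moves by +0.4 kcal/mol, that of the phenoxy member by +0.1 kcal/mol: the gap (the phenoxy member's barrier less the 3-(trifluoromethyl)phenyl member's) goes from +3.8 kcal/mol to +3.5 kcal/mol and so moves by 0.3 kcal/mol. With 279 pairs of 226 reactions of this class counted, a single barrier moves by a median of 0.2 kcal/mol, the gap of a pair by a median of 0.3 kcal/mol, signs left aside; eight of ten gaps stay within 0.6 kcal/mol; of the 170 pairs with a called gap in the gas phase the order is the same in the conductor-like model of acetonitrile for 163, the other way round for none and too close to call for 7; this pair is one of those counted. Turning to a further pair of the class, the gap in the conductor-like model of acetonitrile is usually found within 0.6 kcal/mol of the gap in the gas phase; a barrier's own median move, 0.2 kcal/mol, does not exceed a gap's 0.3 kcal/mol; the 0.6 kcal/mol comes from the spread of the gaps' moves and says nothing of the error of the continuum model. This pair's own move of the gap, 0.3 kcal/mol, lies within the 0.6 kcal/mol that covers eight cases of ten; the pair's order holds: the 3-(trifluoromethyl)phenyl member has the lower barrier in the gas phase and in the conductor-like model of acetonitrile.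

How often such an estimate holds was counted on some computed cases of the class; for further cases it may hold less often.

Outside that comparison, on the same geometries, the more reliable ωB97M-V/def2-TZVP gives gas-phase barriers of 35.6 kcal/mol for the 3-(trifluoromethyl)phenyl member and 39.0 kcal/mol for the phenoxy member.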